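One bond has to be made and one has to be broken in `CCOC(=O)[C@]1(C)CC/[C:6](=[O+:9]/[O-:8])[CH2:3]C1>>CCOC(=O)[C@]1(C)CC[C:6]([O:9][OH:8])=[CH:3]C1`: H3-O8 forms and H3-C3 breaks. The hydrogen H3 starts on C3, the ring carbon joined to C6, and O8 is the end oxygen of the chain that C6 carries through O9. In the drawn product C3-C6 rises to a double bond and C6-O9 drops to a single bond, and the formal charges on O9 and O8 are gone. The step drawn here, read from left to right, is a 1,4-shift of a hydrogen from the syn alkyl group of a carbonyl oxide to its end oxygen.

A careful reader stops at the words "the barrier" for this step and asks what has to be known before any figure means anything. Which kind of energy is being quoted? From which point on the energy surface is the count taken? Neither question answers itself from the drawing, and a convention has to be fixed: here the level is ωB97M-V/def2-TZVP//B3LYP-D3(BJ)/def2-SVP in the gas phase, energies are told in electronic energy and a barrier is measured from the reactant at its lowest located minimum, save where something else is named. On that footing the calculation finds a 16.5 kcal/mol barrier above the reactant at its lowest located minimum, in electronic energy at ωB97M-V/def2-TZVP//B3LYP-D3(BJ)/def2-SVP in the gas phase.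

What becomes of that figure once zero-point energy is included? The step then carries a 13.8 kcal/mol barrier above the reactant at its lowest located minimum, in electronic energy with zero-point energy at ωB97M-V/def2-TZVP//B3LYP-D3(BJ)/def2-SVP in the gas phase. And the correction by itself? Going from electronic energy to electronic energy with zero-point energy at B3LYP-D3(BJ)/def2-SVP in the gas phase lowers the barrier, counted from the reactant at its lowest located minimum, by 2.7 kcal/mol.

Enthalpy is the next kind to ask about. Here the step shows a 13.5 kcal/mol barrier above the reactant at its lowest located minimum, in enthalpy at ωB97M-V/def2-TZVP//B3LYP-D3(BJ)/def2-SVP in the gas phase. Behind that figure stands this correction: going from electronic energy to enthalpy at B3LYP-D3(BJ)/def2-SVP in the gas phase lowers the barrier, counted from the reactant at its lowest located minimum, by 3.0 kcal/mol.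

And what of free energy? The computed saddle point now stands at a 14.4 kcal/mol barrier above the reactant at its lowest located minimum, in free energy (harmonic, 1 atm) at ωB97M-V/def2-TZVP//B3LYP-D3(BJ)/def2-SVP in the gas phase. Again the correction can be checked by itself: going from electronic energy to free energy (harmonic, 1 atm) at B3LYP-D3(BJ)/def2-SVP in the gas phase lowers the barrier, counted from the reactant at its lowest located minimum, by 2.1 kcal/mol.

That result still depends on how the soft vibrations are handled. The treatment of low modes after Grimme gives each vibration an entropy between that of a harmonic oscillator and that of a free rotor, closer to the rotor the softer the vibration, while zero-point energy and enthalpy stay harmonic. With that treatment the step comes to a 14.1 kcal/mol barrier above the reactant at its lowest located minimum, in free energy (low modes after Grimme, 1 atm) at ωB97M-V/def2-TZVP//B3LYP-D3(BJ)/def2-SVP in the gas phase.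

Does the standard state alter the count? The harmonic treatment on the molar state gives a 14.4 kcal/mol barrier above the reactant at its lowest located minimum, in free energy (harmonic, 1 M) at ωB97M-V/def2-TZVP//B3LYP-D3(BJ)/def2-SVP in the gas phase. The Grimme treatment on that state gives a 14.1 kcal/mol barrier above the reactant at its lowest located minimum, in free energy (low modes after Grimme, 1 M) at ωB97M-V/def2-TZVP//B3LYP-D3(BJ)/def2-SVP in the gas phase.

One question remains open: the zero itself. The minimum at the reactant end of the path is a starting point of its own, and a sceptic wants the count from there as well. The same saddle point then carries a 14.6 kcal/mol barrier above the minimum at the reactant end of the path, in electronic energy at ωB97M-V/def2-TZVP//B3LYP-D3(BJ)/def2-SVP in the gas phase.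

Where does the step lead? It ends at `CCOC(=O)[C@@]1(C)C[CH:3]=[C:6]([O:9][OH:8])CC1`, with the former H3 now on O8. The step has a -19.0 kcal/mol reaction energy between the minima at the two ends of the path, in electronic energy at B3LYP-D3(BJ)/def2-SVP in the gas phase. The step shows a -21.5 kcal/mol reaction energy between the minima at the two ends of the path, in electronic energy at ωB97M-V/def2-TZVP//B3LYP-D3(BJ)/def2-SVP in the gas phase.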